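Which bonds change in the step `C[c:8]1[n:1][n:3][cH:6][n:7][n:9]1.CC(C)[C:11]#[CH:5]>>CC(C)[C:11]1=[CH:5][C@@:8]2(C)[N:1]=[N:3][C@@H:6]1[N:7]=[N:9]2`, and what barrier does the calculation give for it? C8-C5 and C6-C11 have to be made, and as drawn no bond has to be broken. As drawn, from left to right, this step is a Diels-Alder reaction of an azine with an alkyne. The azine is a six-membered ring of four nitrogens and two carbons, running C8, N1, N3, C6, N7, N9; C8 carries a methyl group and C6 a hydrogen. The alkyne is terminal: C5, which carries a hydrogen, joins the methyl-bearing C8, and C11, which carries an isopropyl group, joins C6. C5-C11 goes from a triple to a double bond. Each of N1-N3 and N9-N7 rises to a double bond, and each of C8-N1, C8-N9, N3-C6 and N7-C6 drops to a single bond. The product is a bicycle: C8 and C6 are now saturated bridgehead carbons, linked by three two-atom bridges, N1-N3, N9-N7 and C5-C11. Electronic energies in the gas phase, barriers from the separated molecules; both levels on geometries from B3LYP-D3(BJ)/def2-SVP. This step's barrier is 12.7 kcal/mol at B3LYP-D3(BJ)/def2-SVP and 16.6 kcal/mol at ωB97M-V/def2-TZVP: it moves by +3.9 kcal/mol. That move has a median of +4.5 kcal/mol in its class (182 steps computed alike) and runs from +3.6 kcal/mol to +5.9 kcal/mol in eight of ten: this step lies inside that span. For a next step computed alike expect the barrier at ωB97M-V/def2-TZVP within 1.4 kcal/mol of its barrier at B3LYP-D3(BJ)/def2-SVP plus the class's median: for eight of ten or more of the counted steps the allowance was enough. This step's own barriers, 12.7 kcal/mol at B3LYP-D3(BJ)/def2-SVP and 16.6 kcal/mol at ωB97M-V/def2-TZVP, differ by 3.9 kcal/mol; adding the median gives 17.2 kcal/mol and leaves 0.6 kcal/mol: within the allowance. This step belongs to the 182 steps counted.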